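The bonds first: in `O=[c:9]1[o:7][n:4][c:8](-[c:2]2ccc(-c3ccccc3F)nc2)[o:1]1>>O=[C:9]=[O:7].Fc1ccccc1-c1cc[c:2]([N:4]=[C:8]=[O:1])cn1`, C2-N4 forms, and C2-C8, N4-O7 and C9-O1 break. We count one new bond and three lost ones on the board. The ring on the left has five atoms: C9, O7, N4, C8 and O1. C9 carries an extra oxygen by a double bond. C8 carries C2, a carbon of a six-membered ring with one nitrogen in it, and that ring bears a phenyl ring with one fluorine. On the right we find two molecules. C9 departs with O7 and the extra oxygen as `O=[C:9]=[O:7]`. C2 now holds N4, and N4, C8 and O1 form a chain in `[O:1]=[C:8]=[N:4][c:2]1ccc(-c2ccccc2F)nc1`. C8-O1 rises to a double bond. O7-C9 rises to a double bond as well.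

As drawn, from left to right, this step is a loss of carbon dioxide from a dioxazolone to an isocyanate (the Lossen type).

The saddle point and the minima on both sides are optimised at B3LYP-D3(BJ)/def2-SVP, and every other level is a single point on those geometries. We have three questions for the board. What does going to each of the other levels do to the barrier? How high is the barrier at each of them? And what is the reaction energy at each level?

We fix the convention for our energies: barriers are counted from the reactant at its lowest located minimum; unless something else is named they are given in electronic energy, in the gas phase, at B3LYP-D3(BJ)/def2-SVP.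

We take the names in turn, one functional and then the other, and the basis sets in turn within each. To open, in electronic energy in the gas phase, the change from B3LYP-D3(BJ)/def2-SVP to B3LYP/6-31G(d)//B3LYP-D3(BJ)/def2-SVP moves the barrier, counted from the reactant at its lowest located minimum, by 0.7 kcal/mol, which counts as about the same (this shift includes the effect of dropping the dispersion correction). Next on the list, in electronic energy in the gas phase, the change from B3LYP-D3(BJ)/def2-SVP to B3LYP-D3(BJ)/def2-TZVP//B3LYP-D3(BJ)/def2-SVP lowers the barrier, counted from the reactant at its lowest located minimum, by 4.4 kcal/mol. Now we write up the other functional, with its two basis sets in the same order. For its opening entry, in electronic energy in the gas phase, the change from B3LYP-D3(BJ)/def2-SVP to M06-2X/6-31G(d)//B3LYP-D3(BJ)/def2-SVP raises the barrier, counted from the reactant at its lowest located minimum, by 10.5 kcal/mol. And for its closing entry, in electronic energy in the gas phase, the change from B3LYP-D3(BJ)/def2-SVP to M06-2X/def2-TZVP//B3LYP-D3(BJ)/def2-SVP raises the barrier, counted from the reactant at its lowest located minimum, by 7.6 kcal/mol.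

With the shifts on the board, we turn to the barriers themselves, in the same order of levels, and we put the geometry's own level at the head.

On the geometries optimised at B3LYP-D3(BJ)/def2-SVP, the saddle point's and those of the minima on both sides, the barrier in electronic energy above the reactant at its lowest located minimum in the gas phase comes to 41.9 kcal/mol at B3LYP-D3(BJ)/def2-SVP, 41.2 kcal/mol at B3LYP/6-31G(d), 37.5 kcal/mol at B3LYP-D3(BJ)/def2-TZVP, 52.4 kcal/mol at M06-2X/6-31G(d) and 49.5 kcal/mol at M06-2X/def2-TZVP.

Now the reaction energies, the right side of the board against the left, in that order once more. At the head of the column we write a reaction energy in electronic energy between the separate, relaxed molecules of the two sides at B3LYP-D3(BJ)/def2-SVP in the gas phase that comes to -41.6 kcal/mol. Beneath it goes a reaction energy in electronic energy between the separate, relaxed molecules of the two sides at B3LYP/6-31G(d)//B3LYP-D3(BJ)/def2-SVP in the gas phase that comes to -39.8 kcal/mol. The next entry is a reaction energy in electronic energy between the separate, relaxed molecules of the two sides at B3LYP-D3(BJ)/def2-TZVP//B3LYP-D3(BJ)/def2-SVP in the gas phase that comes to -45.2 kcal/mol. For the other functional, the column carries a reaction energy in electronic energy between the separate, relaxed molecules of the two sides at M06-2X/6-31G(d)//B3LYP-D3(BJ)/def2-SVP in the gas phase that comes to -32.7 kcal/mol. At the foot of the column stands a reaction energy in electronic energy between the separate, relaxed molecules of the two sides at M06-2X/def2-TZVP//B3LYP-D3(BJ)/def2-SVP in the gas phase that comes to -39.8 kcal/mol.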